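`CC(C)[n:4]1[n:9][c:5](C)[o:6][c:7]1=O`

N4 carries an isopropyl group, C5 carries a methyl group, and C7 carries the carbonyl oxygen. O6 sits between C5 and C7, and N9 sits between N4 and C5. The drawn ring has five members. The step as drawn is `CC(C)[n:4]1[n:9][c:5](C)[o:6][c:7]1=O>>CC(C)[N-:4][N+:9]#[C:5]C.O=[C:7]=[O:6]`. As drawn, from left to right, this step is a loss of carbon dioxide from a 1,3,4-oxadiazol-2(3H)-one to a nitrile imine. Two ring bonds break, C5-O6 and N4-C7. C7 leaves with O6 and the carbonyl oxygen as carbon dioxide, while N4, N9 and C5 stay joined in the chain that carries the isopropyl and methyl groups.

From these structures, the forecaster judged that the step must be uphill, since the nitrile imine would be a high-energy fragment. The forecaster argued that this uphill character and the two ring bonds to cleave would set the barrier. The forecaster expected C5-O6 to lengthen first and to be largely broken at the transition state. It expected N4-C7 to be only moderately stretched there and to finish breaking beyond it. The forecaster reasoned that the negative charge from the first cleavage would spread over O6, the carbonyl oxygen and N4, but it was mistaken about N4: resonance in such a carbamate anion shares the charge between the two oxygens only. It argued that breaking N4-C7 first would put negative charge on N4 and cost more. Because the step would be uphill, the transition state should lie late. The forecaster concluded that one transition state would link two stages: carbon-oxygen cleavage, then nitrogen-carbon cleavage with loss of carbon dioxide.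

Now to the calculation. What follows is electronic energy at B3LYP-D3(BJ)/def2-SVP in the gas phase wherever nothing else is named, with each barrier counted from the minimum at the reactant end of the path. Charges are IAO charges and bond orders are Wiberg bond orders in the IAO basis.

Where does the transition state lie? The transition state lies at 51% of the stretch of the path in which the bonds change. The bonds to watch in this stretch are C5-O6 and N4-C7. 50% into the stretch of the path in which the bonds change, the electronic energy at B3LYP-D3(BJ)/def2-SVP in the gas phase stands at 54.9 kcal/mol above the minimum at the reactant end of the path; C5-O6 is 2.47 Å long (bond order 0.11), N4-C7 is 1.66 Å long (0.63).

For the barrier, the calculation gives a barrier in electronic energy above the minimum at the reactant end of the path at ωB97M-V/def2-TZVP//B3LYP-D3(BJ)/def2-SVP in the gas phase that comes to 59.9 kcal/mol. Next to it stands a barrier in electronic energy above the minimum at the reactant end of the path at B3LYP-D3(BJ)/def2-SVP in the gas phase that comes to 54.9 kcal/mol. The blind forecast of 38.0 kcal/mol for the barrier in electronic energy above the minimum at the reactant end of the path at B3LYP-D3(BJ)/def2-SVP in the gas phase was 16.9 kcal/mol too low.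

On the position of the saddle point, the blind forecast that the transition state would be late holds: judged by how far the bond changes have come at the transition state, 69% on average (under 40% early, over 60% late), the transition state is late; the per cent of the stretch says where it lies on the way, which is another measure.

Do C5-O6 and N4-C7 change together or one after the other? The blind forecast that C5-O6 would change before N4-C7 along the path holds: along the path N4-C7 lags behind C5-O6. C5-O6 is half changed at 25% of the stretch of the path in which the bonds change, and N4-C7 is half changed at 53% of that stretch. The blind forecast that the path would run in two stages does not hold: the path runs in one stage.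

The bond to look at now is N4-C7, with C5-O6 beside it. 99% into the stretch of the path in which the bonds change, the electronic energy at B3LYP-D3(BJ)/def2-SVP in the gas phase stands at 49.5 kcal/mol above the minimum at the reactant end of the path; C5-O6 is 3.02 Å long (bond order 0.01), N4-C7 is 2.26 Å long (0.13). The point at 99% of that stretch is not the path's end: its energy stands 5.4 kcal/mol above the minimum at the product end of the path. The calculation gives a 44.1 kcal/mol reaction energy in electronic energy between the minima at the two ends of the path at B3LYP-D3(BJ)/def2-SVP in the gas phase.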